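`COc1ccc(-c2cc[c:5](-[c:6]3[n:3][o:2][c:9](=O)[o:8]3)o2)cc1`

C5-N3 has to form, while C5-C6, N3-O2 and C9-O8 have to break. That list comes from the drawing, and the drawing is the one thing to take at face value: `COc1ccc(-c2cc[c:5](-[c:6]3[n:3][o:2][c:9](=O)[o:8]3)o2)cc1>>COc1ccc(-c2cc[c:5]([N:3]=[C:6]=[O:8])o2)cc1.O=[C:9]=[O:2]`. As drawn, from left to right, this step is a loss of carbon dioxide from a dioxazolone to an isocyanate (the Lossen type).

Check it atom by atom. The five-membered ring holds C6, N3, O2, C9 and O8, and C9 carries a carbonyl oxygen outside the ring. C6 is the ring's link to C5, a carbon of the furan, and the other carbon next to the furan oxygen bears a methoxyphenyl group. On the product side C5 is bound to N3, N3 to C6 and C6 to O8, while C9 has left with O2 as carbon dioxide. C5 has exchanged one neighbour, C6, for another, N3. C6-O8 rises to a double bond, and so does O2-C9. The drawing says nothing on what the atoms do in between, and a sceptic wants a computed path for that.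

For the bonds, by bond order is meant the Wiberg bond order in the IAO basis. For the energies, unless something else is named, an energy here is an electronic energy at B3LYP-D3(BJ)/def2-SVP in the gas phase and a barrier is counted from the minimum at the reactant end of the path.

Where does the transition state lie? The transition state lies at 29% of the stretch of the path in which the bonds change. And what do C5-N3, C5-C6, N3-O2 and C9-O8 look like at that spot? 29% of the way along the stretch of the path in which the bonds change, the electronic energy at B3LYP-D3(BJ)/def2-SVP in the gas phase lies 38.2 kcal/mol above the minimum at the reactant end of the path; C5-N3 measures 2.07 Å (bond order 0.24), C5-C6 measures 1.48 Å (0.91), N3-O2 measures 1.97 Å (0.34), C9-O8 measures 1.90 Å (0.34).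

How do the two ring bonds N3-O2 and C9-O8 stand against each other there? At the transition state, N3-O2 and C9-O8 are about equally far along. And against C5-N3? N3-O2 is further along than C5-N3 at the transition state, and at the transition state, C5-N3 is less advanced than C9-O8. Is that saddle point early, central or late? At the transition state the four forming and breaking bonds stand, on average, at 42% of their change in bond order; under 40% counts as early and over 60% as late, so it is central; the per cent of the stretch measures something else, the place on the way.

How high is the climb to it? The calculation finds a barrier of 38.2 kcal/mol at B3LYP-D3(BJ)/def2-SVP in the gas phase, in electronic energy, above the minimum at the reactant end of the path. Beside it stands a barrier of 42.6 kcal/mol at ωB97M-V/def2-TZVP//B3LYP-D3(BJ)/def2-SVP in the gas phase, in electronic energy, above the minimum at the reactant end of the path.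

Do the bonds change together or one after the other? Along the path C9-O8 changes before C5-N3, and along the path C5-N3 changes before C5-C6. Is C9-O8 any different from N3-O2 in its timing? Along the path C9-O8 and N3-O2 change together. How wide is the spread between C9-O8 and C5-C6? C9-O8 reaches half of its change at 22% of the stretch of the path in which the bonds change, and C5-C6 reaches half of its change at 67% of that stretch. And where does C5-N3 stand in that count? C5-N3 reaches half of its change at 50% of that stretch. The path has a single stage.

What remains of C5-C6 towards the close of the stretch, and is N3-O2 really gone? 99% of the way along the stretch of the path in which the bonds change, the electronic energy at B3LYP-D3(BJ)/def2-SVP in the gas phase lies 18.6 kcal/mol below the minimum at the reactant end of the path; C5-N3 measures 1.41 Å (bond order 0.96), C5-C6 measures 2.02 Å (0.09), N3-O2 measures 2.75 Å (0.00), C9-O8 measures 2.56 Å (0.01). Careful, though: the point at 99% of that stretch is not the path's end: its energy stands 28.1 kcal/mol above the minimum at the product end of the path. The step carries a reaction energy of -46.7 kcal/mol at B3LYP-D3(BJ)/def2-SVP in the gas phase, in electronic energy, between the minima at the two ends of the path.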